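In `C[C:1](=[CH2:8])[N-:6][N+:7]#[C:5]c1cccc(Cl)c1>>C[C:1]1=[N:6][N:7]=[C:5](c2cccc(Cl)c2)[CH2:8]1` one bond has to be made, C5-C8, and no bond has to be broken. As drawn, from left to right, this step is a 1,5-electrocyclisation of an N-vinyl nitrile imine.

C5 carries the chlorophenyl ring and is drawn with a triple bond to N7. N7 is drawn cationic and is joined to N6, which is drawn anionic. N6 is in turn joined to C1, and C1 bears the methyl group and a double bond to the methylene end C8. The chain from C5 to C8 runs through N7, N6 and C1, so the new bond C5-C8 closes a ring. The product `C[C:1]1=[N:6][N:7]=[C:5](c2cccc(Cl)c2)[CH2:8]1` holds a five-membered ring with two neighbouring nitrogen atoms, and neither N6 nor N7 bears a formal sign there. Other drawn bonds differ between the two sides. N6-C1 rises to a double bond. C1-C8 drops to a single bond. C5-N7 is drawn triple on the left and double on the right. C5 has two neighbours in the reactant and three in the product, while C8 keeps its two hydrogens. The methyl group stays on C1 and the chlorophenyl ring stays on C5.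

The drawing leaves open how high the barrier to closing C5-C8 stands and where on the path the transition state lies. The level is B3LYP-D3(BJ)/def2-SVP in the gas phase and the energies are given in electronic energy, unless something else is named; a barrier is counted from the minimum at the reactant end of the path. By bond order is meant the Wiberg bond order in the IAO basis, by charge the IAO charge.

The atoms to follow along the path are C5 and C8, the ends of the new bond: once 4% of the stretch of the path in which the bonds change lies behind, the electronic energy at B3LYP-D3(BJ)/def2-SVP in the gas phase has come to 12.9 kcal/mol above the minimum at the reactant end of the path; C5-C8 measures 2.71 Å (bond order 0.12).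

Where does the transition state lie? 32% of the stretch of the path in which the bonds change lies before the transition state. How high does the energy stand at that point? In the calculation the climb to this transition state comes out as a 17.1 kcal/mol barrier at B3LYP-D3(BJ)/def2-SVP in the gas phase, in electronic energy, above the minimum at the reactant end of the path, beside a 13.5 kcal/mol barrier at ωB97M-V/def2-TZVP//B3LYP-D3(BJ)/def2-SVP in the gas phase, in electronic energy, above the minimum at the reactant end of the path. How far has the bond change come at the transition state? Judged by how far the bond change has come at the transition state, 27% (under 40% early, over 60% late), the transition state is early; the per cent of the stretch says where it lies on the way, which is another measure. The path runs in one stage.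

At which point of the stretch does C5-C8 pass the middle of its change? C5-C8 reaches half of its change at 49% of the stretch of the path in which the bonds change. Again C5 and C8 are the atoms to look at: once 73% of the stretch of the path in which the bonds change lies behind, the electronic energy at B3LYP-D3(BJ)/def2-SVP in the gas phase has come to 1.7 kcal/mol below the minimum at the reactant end of the path; C5-C8 measures 1.95 Å (bond order 0.80).

At 73% of that stretch the path is not yet at its end: the energy there lies 39.2 kcal/mol above the minimum at the product end of the path. The calculation gives a reaction energy of -40.9 kcal/mol at B3LYP-D3(BJ)/def2-SVP in the gas phase, in electronic energy, between the minima at the two ends of the path. B3LYP-D3(BJ)/def2-SVP puts this step's reaction energy too high: on the same geometries ωB97M-V/def2-TZVP gives -52.4 kcal/mol.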